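`CC(=O)N(C)[C:7]1=[CH:3][CH2:2][O:8][S@:5](=O)[CH2:4]1`

What happens to C4-S5 and C2-O8 when `CC(=O)N(C)[C:7]1=[CH:3][CH2:2][O:8][S@:5](=O)[CH2:4]1>>CC(=O)N(C)[C:7]([CH:3]=[CH2:2])=[CH2:4].O=[S:5]=[O:8]` is read from left to right, and which bonds take their place?

The step drawn here, read from left to right, is a retro-hetero-Diels-Alder loss of sulfur dioxide from a sultine to a diene.

Let us take it slowly, one molecule at a time. C4-S5 and C2-O8 are the two bonds that break, and no bond forms between atoms that stand apart in the reactant. The sultine `CC(=O)N(C)[C:7]1=[CH:3][CH2:2][O:8][S@:5](=O)[CH2:4]1` is a six-membered ring, read round as S5, O8, C2, C3, C7 and C4. S5 is a stereocentre as drawn, and it bears a second oxygen outside the ring. C2 and C4 are methylene carbons, and C3 carries one hydrogen. C7 carries no hydrogen; it bears the nitrogen of an amide group, and that nitrogen also holds a methyl group and an acetyl group.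

Two molecules stand on the product side. In the diene `[CH2:2]=[CH:3][C:7](=[CH2:4])N(C)C(C)=O`, C4-C7 rises to a double bond, C3-C2 rises to a double bond, and C7-C3 drops to a single bond. The nitrogen stays on C7, an inner carbon of the diene. S5 leaves with both of its oxygens, O8-S5 rises to a double bond, and the second product is sulfur dioxide, `O=S=O`.

Electronic energies in the gas phase are used throughout; the geometries come from B3LYP-D3(BJ)/def2-SVP and stay the same at both levels; reaction energies are differences between the separate, relaxed molecules of the two sides. For this step the calculation gives a reaction energy of 5.7 kcal/mol at B3LYP/def2-SVP and of 11.2 kcal/mol at B3LYP-D3(BJ)/def2-SVP; that is a shift of +5.5 kcal/mol. Among the 326 steps counted for this class, the shift has a median of +7.7 kcal/mol, eight of ten from +6.0 kcal/mol to +8.9 kcal/mol; this step is among those counted and lies under that span. For a further step of this class, add 7.7 kcal/mol to its reaction energy at B3LYP/def2-SVP to estimate the one at B3LYP-D3(BJ)/def2-SVP, give or take 1.7 kcal/mol (how far the span above reaches from its median); it is the shift's spread that the margin measures: how near either level comes to the true value is another matter. Worked on this step, 5.7 kcal/mol plus 7.7 kcal/mol makes 13.4 kcal/mol; the calculation at B3LYP-D3(BJ)/def2-SVP has 11.2 kcal/mol; 2.2 kcal/mol apart, outside the margin. The def2-SVP basis is too small for the bonds of oxidised sulfur. This step's reaction energy is better taken from ωB97M-V/def2-TZVP, which on the same geometries gives +5.6 kcal/mol.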